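`c1cc(ccc1F)S(Nc1nc(OC)c[c:9]([Cl:5])n1)(=O)=O.C1CCC[NH:7]1`

C9-N7 and C9-Cl5 are the two bonds at issue in `c1cc(ccc1F)S(Nc1nc(OC)c[c:9]([Cl:5])n1)(=O)=O.C1CCC[NH:7]1>>S(=O)(Nc1n[c:9](cc(OC)n1)[NH+:7]1CCCC1)(c1ccc(F)cc1)=O.[Cl-:5]`. C9-N7 forms and C9-Cl5 breaks. The drawing shows an attack by a neutral amine on a heteroaryl carbon that carries chlorine.

What sits around the reacting atoms? C9 belongs to a six-membered ring with two ring nitrogens, and one of them is bonded directly to C9. The other ring neighbour of C9 is a carbon bearing hydrogen, and the next ring carbon carries a methoxy group. The ring carbon between the two ring nitrogens carries a sulfonamide nitrogen, which bears a hydrogen and a sulfonyl group on a para-fluorophenyl ring. N7 belongs to a saturated five-membered ring and bears one hydrogen. In the product, N7 keeps that hydrogen and has a positive formal charge, and chlorine appears as chloride.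

Three things have to be known: how far each bond has changed at the saddle point, which partner gives electrons, and what the step costs. What are the reference lengths? The reactant has C9-Cl5 measuring 1.73 Å at the reactant end, and the product has a C9-N7 length of 1.48 Å at the end of the path. Now the saddle point itself: the calculation finds 1.72 Å for C9-N7 and 1.84 Å for C9-Cl5 in the transition state.

How much bonding do these lengths carry? Here charges and Wiberg bond orders were computed with GFN2-xTB. The transition state has a bond order of 0.59 for C9-N7 at the transition state and a bond order of 0.84 for C9-Cl5.

Which partner gives electrons? The pyrrolidine has given up charge at the saddle point, and the substrate has taken up charge at the saddle point.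

How high does this structure lie? Barriers count from the complex of both partners, as gas-phase electronic energy, if nothing else is said. The source of energies and geometries is a neural network potential named OrbMol v2. The step requires a barrier of 20.0 kcal/mol. And the balance of the step as a whole? The calculation assigns it a 4.9 kcal/mol reaction energy from the first minimum to the last, with the products still together as an ion pair. The barrier comes from one starting conformer. The potential imitates ωB97M-V/def2-TZVPD. The energy of the saddle point was lowered by three tenths of a kcal/mol, a correction fitted to DFT on related steps.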